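`CO[C:9](C)=[C:1]=O.COC(OC)[CH:4]=[O:7]`

C9-C4 and C1-O7 have to form, and C9-C1 and C4-O7 each drops to a single bond, in the reaction `CO[C:9](C)=[C:1]=O.COC(OC)[CH:4]=[O:7]>>COC(OC)[C@@H:4]1[C@@:9](C)(OC)[C:1](=O)[O:7]1`. The ketene `CO[C:9](C)=[C:1]=O` supplies C1 and C9. C1 stands between two double bonds, one to C9 and one to a terminal oxygen, and it carries no further substituent. C9 bears a methoxy group and a methyl group in addition to its double bond to C1. The aldehyde `COC([CH:4]=[O:7])OC` supplies C4 and O7. C4 carries one hydrogen, a double bond to O7 and a carbon that holds two methoxy groups, and O7 has no other bonding partner. Each reactant therefore brings one double bond to the step, C9-C1 on one side and C4-O7 on the other, and the new links pair the ends crosswise: carbon C9 meets carbon C4, and carbon C1 meets oxygen O7. Following the atoms round in `COC(OC)[C@H:4]1[O:7][C:1](=O)[C@:9]1(C)OC` gives C4, C9, C1, O7 and back to C4, so a four-membered ring closes and the product is a beta-lactone. The terminal oxygen of the ketene stays outside that ring as the carbonyl oxygen on C1, and O7 becomes the ring oxygen of the ester linkage. C9 now carries four different substituents: methoxy, methyl, C1 and C4. C4 carries its hydrogen, the dimethoxymethyl carbon, C9 and O7, again four different substituents. The product as drawn specifies the configuration at C4 and at C9. No hydrogen moves and no atom leaves, so the product contains every atom of both reactants. The three methoxy groups and the methyl group stay attached where they were. No structure was relaxed in a solvent: each number there rests on single points at the gas-phase geometries and is set against the gas phase; energies are electronic, at B3LYP-D3(BJ)/def2-SVP, the barrier counted from the complex of the two partners; 0.5 kcal/mol or less counts as about the same. The calculation finds a barrier of 18.9 kcal/mol in the gas phase for this step. In the conductor-like model acetonitrile raises the barrier by 0.1 kcal/mol and toluene raises it by 0.1 kcal/mol: both count as about the same as in the gas phase. In SMD acetonitrile raises the barrier by 0.5 kcal/mol and toluene raises it by 0.4 kcal/mol: both count as about the same as in the gas phase. The conductor-like model and SMD lie within 0.5 kcal/mol of each other in the barrier, for each solvent. By charge is meant the IAO charge. The labelled atoms are C1, C4, C9 and O7 as drawn: C9-C4 and C1-O7 form at them, and C9-C1 and C4-O7 each drops to a single bond. At the transition state the labelled atoms bear 0.16 e more charge, signs aside, than at the reactant end of the path. Take 100 steps computed alike whose labelled atoms bear over 0.10 e more charge, signs aside, at the transition state: acetonitrile in the conductor-like model lowers the barrier in 64 of them, leaves it about the same in 20 and raises it in 16; this step is among the 20 with about the same barrier; in SMD acetonitrile leaves this step's barrier about the same.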